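`C[C@@:7]12[N:5]=[N:3][C@@H:8]([N:6]=[N:11]1)[C:2](C)=[C:9]2Br`

Bonds first: C7-N11 and N6-C8 have to break, and no new link between two atoms has to be made. The step as drawn: `C[C@@:7]12[N:5]=[N:3][C@@H:8]([N:6]=[N:11]1)[C:2](C)=[C:9]2Br>>C[c:7]1[n:5][n:3][cH:8][c:2](C)[c:9]1Br.[N:6]#[N:11]`.

The step drawn here, read from left to right, is a retro-Diels-Alder loss of dinitrogen from the bicyclic adduct of an azine and an alkyne.

Reading the left side: C7 and C8 are the two bridgeheads of the bicyclic system, tied to each other by three bridges of two atoms each, namely N5 and N3, N11 and N6, C9 and C2. Each bridge is drawn with a double bond. C7 carries a methyl group, C8 a hydrogen, C2 the second methyl group and C9 the bromine. Both bonds that break run from a bridgehead to the same bridge, N11 and N6. Take that bridge away and the atoms C7, N5, N3, C8, C2 and C9 remain as a six-membered ring, written on the right as `C[c:2]1[cH:8][n:3][n:5][c:7](C)[c:9]1Br`. In that ring C7 stays bonded to N5 and C9, and C8 stays bonded to N3 and C2. The atoms N11 and N6 leave as `N#N`, drawn with a triple bond.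

Three things to settle on the walk along the path: how the two bonds share the work, where the transition state lies, and how high it stands. Conventions for these notes: unless something else is named, an energy here is an electronic energy at B3LYP-D3(BJ)/def2-SVP in the gas phase and a barrier is counted from the minimum at the reactant end of the path, and by bond order is meant the Wiberg bond order in the IAO basis.

Do C7-N11 and N6-C8 change together or one after the other? Along the path C7-N11 and N6-C8 change together.

The two bonds to watch on the climb are C7-N11 and N6-C8: at 13% of the stretch of the path in which the bonds change, the electronic energy at B3LYP-D3(BJ)/def2-SVP in the gas phase is 1.0 kcal/mol above the minimum at the reactant end of the path, with C7-N11 at 1.69 Å (bond order 0.70), N6-C8 at 1.67 Å (0.73).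

Where does the transition state lie? 13% of the stretch of the path in which the bonds change lies before the transition state.

How high does it stand? The calculation has a barrier that comes to 1.0 kcal/mol in electronic energy above the minimum at the reactant end of the path at B3LYP-D3(BJ)/def2-SVP in the gas phase. Right beside it goes a barrier that comes to 1.9 kcal/mol in electronic energy above the minimum at the reactant end of the path at ωB97M-V/def2-TZVP//B3LYP-D3(BJ)/def2-SVP in the gas phase.

How far have the two breaking bonds gone at that saddle point? At the transition state the two breaking bonds stand, on average, at 21% of their change in bond order; under 40% counts as early and over 60% as late, so it is early; the per cent of the stretch measures something else, the place on the way.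

And does one of the two bonds run ahead of the other there? At the transition state, C7-N11 and N6-C8 are about equally far along.

Back to C7-N11 and N6-C8: at 73% of the stretch of the path in which the bonds change, the electronic energy at B3LYP-D3(BJ)/def2-SVP in the gas phase is 31.2 kcal/mol below the minimum at the reactant end of the path, with C7-N11 at 2.22 Å (bond order 0.11), N6-C8 at 2.24 Å (0.12).

The point at 73% of that stretch is not the path's end: its energy stands 32.7 kcal/mol above the minimum at the product end of the path.

For the whole step, the computed result is a -63.9 kcal/mol reaction energy in electronic energy between the minima at the two ends of the path at B3LYP-D3(BJ)/def2-SVP in the gas phase.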